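`c1cc([C:7]#[N+:5][CH-:3]/[CH:4]=[CH:10]\[CH3:8])co1`

The nitrile carbon C7 carries a furan ring, joined through a ring carbon that has no bond to the ring oxygen, and a triple bond ties C7 to N5, the atom with the formal positive charge. Next to N5 stands C3 with the formal negative charge. From C3 the chain runs to C4, which is doubly bonded to C10, and C10 holds the methyl carbon C8, one of whose hydrogens is H8. The step as drawn is `c1cc([C:7]#[N+:5][CH-:3]/[CH:4]=[CH:10]\[CH3:8])co1>>c1cc(/[CH:7]=[N:5]/[CH:3]=[CH:4]\[CH:10]=[CH2:8])co1`. As drawn, from left to right, this step is a [1,6] shift of hydrogen from a methyl group, cis to the dipole on the far carbon of the vinyl group, to the nitrile carbon of a C-vinyl nitrile ylide, giving a 2-azatriene. The bond H8-C8 breaks and the bond H8-C7 forms. C8-C10 rises to a double bond, C4-C3 rises to a double bond, C10-C4 drops to a single bond, and C7-N5 drops from a triple to a double bond. The product carries no formal charges, and its chain ends in a methylene group at C8.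

How high is the saddle point between these two structures? Which number is meant when the barrier of this step is quoted, and how far does that number move from one kind of energy to the next? Where does the step end, measured from its start?

Unless something else is named, an energy here is an electronic energy at ωB97M-V/def2-TZVP on geometries from B3LYP-D3(BJ)/def2-SVP in the gas phase and a barrier is counted from the minimum at the reactant end of the path. On this footing the step faces a 13.9 kcal/mol barrier above the minimum at the reactant end of the path, in electronic energy at ωB97M-V/def2-TZVP//B3LYP-D3(BJ)/def2-SVP in the gas phase. Vibrations enter next, and the zero-point term leaves the step with an 11.7 kcal/mol barrier above the minimum at the reactant end of the path, in electronic energy with zero-point energy at ωB97M-V/def2-TZVP//B3LYP-D3(BJ)/def2-SVP in the gas phase. Thermal terms come after that, and the calculation has a 10.8 kcal/mol barrier above the minimum at the reactant end of the path, in enthalpy at ωB97M-V/def2-TZVP//B3LYP-D3(BJ)/def2-SVP in the gas phase. The geometry method offers a second view of this move: at B3LYP-D3(BJ)/def2-SVP in the gas phase, enthalpy in place of electronic energy lowers the barrier, counted from the minimum at the reactant end of the path, by 3.1 kcal/mol.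

Free energy is the next kind. The saddle point there carries a 13.3 kcal/mol barrier above the minimum at the reactant end of the path, in free energy (harmonic, 1 atm) at ωB97M-V/def2-TZVP//B3LYP-D3(BJ)/def2-SVP in the gas phase. The treatment of the low modes is a further choice, and it gives a 12.8 kcal/mol barrier above the minimum at the reactant end of the path, in free energy (low modes after Grimme, 1 atm) at ωB97M-V/def2-TZVP//B3LYP-D3(BJ)/def2-SVP in the gas phase. Seen with the geometry method again, at B3LYP-D3(BJ)/def2-SVP in the gas phase, free energy (low modes after Grimme, 1 atm) in place of electronic energy lowers the barrier, counted from the minimum at the reactant end of the path, by 1.1 kcal/mol.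

One choice remains. The standard state of a free energy for dissolved species is the reference concentration at which every species is counted. On that reference the harmonic treatment gives a 13.3 kcal/mol barrier above the minimum at the reactant end of the path, in free energy (harmonic, 1 M) at ωB97M-V/def2-TZVP//B3LYP-D3(BJ)/def2-SVP in the gas phase. The treatment of the low modes on the same reference gives a 12.8 kcal/mol barrier above the minimum at the reactant end of the path, in free energy (low modes after Grimme, 1 M) at ωB97M-V/def2-TZVP//B3LYP-D3(BJ)/def2-SVP in the gas phase.

What remains is the end of the path. The step has a reaction energy that comes to -18.4 kcal/mol between the minima at the two ends of the path, in electronic energy at B3LYP-D3(BJ)/def2-SVP in the gas phase. The same step has a reaction energy that comes to -24.0 kcal/mol between the minima at the two ends of the path, in electronic energy at ωB97M-V/def2-TZVP//B3LYP-D3(BJ)/def2-SVP in the gas phase.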